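The reactant `C[N:1]([CH:8]=O)[CH:9]=O` carries three groups on the nitrogen N1: a methyl group and two formyl groups. One formyl carbon is C8, the other is C9, and each bears one oxygen and one hydrogen. The hydrogen on C9 is H9. The products are `CN=C=O` and `C=O`, and the labelled equation `C[N:1]([CH:8]=O)[CH:9]=O>>C[N:1]=[C:9]=O.O=[CH2:8]` shows where each atom ends up. C9 stays on the nitrogen and keeps its oxygen, while C8 leaves with its own oxygen, its own hydrogen and H9. Three bonds are therefore made or unmade. C8-H9 forms. C9-H9 breaks. N1-C8 breaks. In the drawn structures N1-C9 rises to a double bond. The atoms H9, C9, N1 and C8 make up the ring of four atoms at the transition state, and the methyl group lies outside that ring.

From the structures alone, the forecaster reasoned that a hydrogen passing between two carbons bound to the same nitrogen would have to cross a tight array of four centres. It thought that such a hydrogen would move like a hydride toward a carbonyl carbon of only middling appetite for it, and that this should make the climb costly. The forecaster argued that the lone pair on the nitrogen would help by starting to build the cumulated double bond while the link to the leaving carbon loosens. On the sequence, the forecaster pictured the arriving hydrogen turning the leaving carbon into a tetrahedral centre that would then expel the nitrogen, so that the new bond to hydrogen should change before the bond to nitrogen. The forecaster judged that the transition state should be central, since it thought that both partners would rearrange at once. It expected one continuous stage, with nothing resting between the two ends.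

Two conventions come ahead of the numbers: the level is B3LYP-D3(BJ)/def2-SVP in the gas phase and the energies are given in electronic energy, unless something else is named; a barrier is counted from the minimum at the reactant end of the path. For the bonds, the bond orders are of Wiberg's kind, in the IAO basis.

The place to look on the path is the top, where H9 stands between its two carbons and the link from N1 to C8 is stretched: 67% into the stretch of the path in which the bonds change, the electronic energy at B3LYP-D3(BJ)/def2-SVP in the gas phase stands at 73.1 kcal/mol above the minimum at the reactant end of the path; C8-H9 is 1.30 Å long (bond order 0.57), C9-H9 is 1.61 Å long (0.25), N1-C8 is 1.72 Å long (0.56). The climb to this point is a 73.1 kcal/mol barrier in electronic energy above the minimum at the reactant end of the path at B3LYP-D3(BJ)/def2-SVP in the gas phase. On the same geometries the second method yields a 76.1 kcal/mol barrier in electronic energy above the minimum at the reactant end of the path at ωB97M-V/def2-TZVP//B3LYP-D3(BJ)/def2-SVP in the gas phase. On the height, the blind forecast of 52.0 kcal/mol for the barrier in electronic energy above the minimum at the reactant end of the path at B3LYP-D3(BJ)/def2-SVP in the gas phase lies 21.1 kcal/mol under the calculated value. Regarding the place of the top, the blind forecast that the transition state would be central does not hold: judged by how far the bond changes have come, the transition state is late.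

The next thing to follow is the hydrogen itself, which gives up one carbon and takes the other. For these two bonds the calculation finds that along the path C9-H9 and C8-H9 change together. The blind forecast that C8-H9 would change before N1-C8 along the path has the numbers leaning in its favour: the bond orders at the top put C8-H9 ahead, though not by enough on every measure for a firm call.

What remains is the product end of the stretch, where the two fragments are to be looked at for their remaining contact through N1 and C8: 98% into the stretch of the path in which the bonds change, the electronic energy at B3LYP-D3(BJ)/def2-SVP in the gas phase stands at 45.7 kcal/mol above the minimum at the reactant end of the path; C8-H9 is 1.13 Å long (bond order 0.89), C9-H9 is 2.27 Å long (0.01), N1-C8 is 2.08 Å long (0.17). Concerning the shape of the whole course, the blind forecast that the path would run in one stage holds: the path runs in one stage.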